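Take `C[NH:8][NH:12][CH:11](N)N>>C/[N:8]=[NH+:12]\[C-:11](N)N.[H][H]` and go through its named atoms. N8 is a nitrogen that bears a methyl group and the hydrogen H8. Its neighbour N12 is another nitrogen with one hydrogen of its own, and the two nitrogens make up a hydrazine unit in the middle of the chain. On its other side N12 is bonded to C11, a carbon that bears two amino groups and the hydrogen H11. In `C[NH:8][NH:12][CH:11](N)N` all bonds are drawn single and all atoms are drawn neutral.

What changes here? C11-H11 breaks, N8-H8 breaks, and H11-H8 forms. The two hydrogens come off the two ends of the three-atom run N8, N12, C11 and go away joined to each other as `[H][H]`. What stays is `C/[N:8]=[NH+:12]\[C-:11](N)N`. In it N8 is drawn with a double bond to N12. N12 keeps its hydrogen and now has a formal plus charge. C11 keeps its two amino groups and now has a formal minus charge. The methyl group, the amino hydrogens and the hydrogen on N12 take no part.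

Now `C[NH:6][C@H:7](C#N)CO>>C[NH2+:6][C-:7](C#N)CO`. N6 is the nitrogen of a methylamino group, with one methyl group and one hydrogen. C7 is the carbon next to it, drawn as a stereocentre with four different partners: N6, a cyano group, a hydroxymethyl group and the hydrogen H7. Here C7-H7 breaks and N6-H7 forms. The hydrogen moves from the carbon to the nitrogen directly bonded to it and stays in the molecule. In `C[NH2+:6][C-:7](C#N)CO` N6 has two hydrogens and a formal plus charge, while C7 has three partners and a formal minus charge, and its stereo mark is gone from the drawing. The cyano group, the hydroxymethyl group with its hydroxyl hydrogen, and the hydrogen already on N6 are drawn the same at both ends.

Set side by side, the drawings share several things. In each, a carbon next to a nitrogen gives up its hydrogen. In each, the starting molecule is drawn without charges, and the end has a carbon with a formal minus charge directly bonded to a nitrogen with a formal plus charge. The differences are plain too. The carbon that ends with the minus charge bears two amino groups in the first reaction, and a cyano group and a hydroxymethyl group in the second. The first reaction takes hydrogens off two atoms and pairs them up; the second reaction hands one hydrogen on to the neighbouring atom. The first reaction ends with a double bond between two nitrogens that was absent at the start; in the second reaction the cyano triple bond is the one multiple bond, and it is drawn alike on both sides. The second reaction's molecule holds an oxygen, the first reaction's holds carbon, nitrogen and hydrogen alone. By the count of bonds, the first reaction has one that forms and two that break, the second reaction one of each.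

Counting molecules, the first reaction's one reactant molecule ends as two molecules, the second reaction's stays one; in both a hydrogen is among the atoms whose bonds form or break.

How high does the saddle point stand above each starting molecule, and what happens to that height from one kind of energy to the next?

All barriers here stand at ωB97M-V/def2-TZVP on geometries from B3LYP-D3(BJ)/def2-SVP in the gas phase; each barrier is counted from the minimum at the reactant end of the path. Zero-point and thermal terms come from the frequencies at B3LYP-D3(BJ)/def2-SVP, at 298.15 K. For the first reaction, in kcal/mol: 65.7 in electronic energy, 58.7 with zero-point energy, 58.8 as an enthalpy, 58.9 as a free energy (harmonic, 1 atm), 58.9 as a free energy (low modes after Grimme, 1 M). The barrier of the second reaction, kind by kind, in kcal/mol: 64.1 (electronic energy), 60.9 (with zero-point energy), 60.9 (enthalpy), 60.9 (free energy, harmonic, 1 atm), 60.8 (free energy, low modes after Grimme, 1 M).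

What does the zero-point energy do in each case? In the calculation, zero-point energy shifts the first reaction's barrier by -7.0 kcal/mol and the second reaction's by -3.2 kcal/mol; 3.8 kcal/mol lies between the two steps, and the lower one is the first reaction's. And the step from enthalpy to free energy? Going from enthalpy to free energy (harmonic, 1 atm) moves the first reaction's barrier by +0.1 kcal/mol and the second's by 0.0 kcal/mol: about the same step in both.

Where do the two zero-point steps sit among other computed reactions of their own sort? Against its own kind, the first reaction's zero-point step, -7.0 kcal/mol, lies below the first tenth of the 1,588 computed reactions in which one molecule ends as more: median -4.2 kcal/mol, first and last tenth -6.1 kcal/mol and -2.3 kcal/mol. Among the 5,363 computed reactions in which one molecule stays one the zero-point step has a median of -2.2 kcal/mol and its first and last tenth at -3.9 kcal/mol and -0.9 kcal/mol: the second reaction's, -3.2 kcal/mol, lies between these two tenths.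

The fifth kind of energy comes with a change of standard state. A move of the standard state from 1 atm to 1 M changes neither free-energy barrier: one species goes in and one saddle point comes out in each reaction.

Which barrier stands above the other at the two ends of the series? By the computed numbers, in electronic energy the first reaction's barrier is the higher by 1.6 kcal/mol; in free energy (low modes after Grimme, 1 M) the second reaction's is, by 1.9 kcal/mol: the order has turned round.

How common is this ranking of the zero-point steps among pairs of this sort? As in 73 of 100 pairs of this kind, the reaction whose molecule ends as more has the lower zero-point step.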